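The groups at the reacting atoms can be read off the step as drawn: `C[C@H]1[C@H](CO)[C@H:4]2[CH:5]=[CH:2][C@@H:8]1[C:6](=O)[O:9]2>>O=[C:6]=[O:9].C[C@H]1[C@H](CO)[CH:4]=[CH:5][CH:2]=[CH:8]1`. As drawn, from left to right, this step is a retro-Diels-Alder loss of carbon dioxide from the bicyclic adduct of a 2-pyrone and an alkene. In `C[C@H]1[C@H](CO)[C@H:4]2[CH:5]=[CH:2][C@@H:8]1[C:6](=O)[O:9]2`, C4 and C8 are the two bridgehead carbons, and each bears one hydrogen. Three bridges of two atoms join them. One is the carbon-carbon double bond between C2 and C5, with C2 bonded to C8 and C5 bonded to C4. The second is a saturated pair of carbons: the one bonded to C8 bears a methyl group, and the one bonded to C4 bears a hydroxymethyl group. The third is an ester group, in which the carbonyl carbon C6 is bonded to C8 and the ring oxygen O9 is bonded to C4. Two bonds break, C8-C6 and C4-O9, and the ester bridge comes away as carbon dioxide, `O=[C:6]=[O:9]`. O9-C6 rises to a double bond. The remaining carbons make up the six-membered ring of `C[C@@H]1[CH:8]=[CH:2][CH:5]=[CH:4][C@H]1CO`. In that ring C8-C2 and C5-C4 rise to double bonds, and C2-C5 drops to a single bond. C4 and C8 each now bear one hydrogen and two ring carbons. Counted from the reactant at its lowest located minimum: electronic energies, gas phase, geometries from B3LYP-D3(BJ)/def2-SVP throughout. This step's barrier is 30.7 kcal/mol at B3LYP/def2-SVP and 30.4 kcal/mol at B3LYP-D3(BJ)/def2-SVP: it moves by -0.3 kcal/mol. The class's own record, 244 steps computed alike: a median move of -0.3 kcal/mol, eight of ten from -0.7 kcal/mol to +0.2 kcal/mol: this step lies inside that span. The class's median move is small, -0.3 kcal/mol, so it is the allowance that counts; for a next step computed alike expect the barrier at B3LYP-D3(BJ)/def2-SVP within 0.5 kcal/mol of its barrier at B3LYP/def2-SVP plus the class's median: eight of ten or more of the counted steps lay inside. Two distances for this step: 0.3 kcal/mol between its barriers at B3LYP/def2-SVP and at B3LYP-D3(BJ)/def2-SVP as they stand, 0.0 kcal/mol once the median is added (30.4 kcal/mol): the latter is within the allowance. This step does not belong to the 244 steps counted. This step's barrier is better taken from ωB97M-V/def2-TZVP, which on the same geometries gives 38.3 kcal/mol.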